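`c1cc(F)c(C(=O)N(C[CH:1]=[CH2:6])c2[c:9]cc(cc2)-c2c3c(ncnc3n(n2)C(C)(C)C)N)cc1C(F)(F)F`

The bonds to watch are C1-C9 and C6-C1, in this step: `c1cc(F)c(C(=O)N(C[CH:1]=[CH2:6])c2[c:9]cc(cc2)-c2c3c(ncnc3n(n2)C(C)(C)C)N)cc1C(F)(F)F>>c1(cc(c(F)cc1)C(N1C[C@@H:1]([c:9]2cc(-c3c4c(ncnc4n(n3)C(C)(C)C)N)ccc12)[CH2:6])=O)C(F)(F)F`. C1-C9 forms, and no bond breaks outright. C6-C1 becomes a single bond. The change drawn is a closure of a five-membered ring by an aryl radical on an allyl group. C9 is the ring carbon with the open valence, and it stands right next to the ring carbon that bears the nitrogen. That nitrogen carries two groups besides: the allyl group and a benzoyl group with a fluorine and a trifluoromethyl group on its ring. C1 is the inner alkene carbon, one methylene away from the nitrogen, and C6 is the terminal methylene. In the product as drawn, C1 is a new stereocentre inside the ring, and C6 is a methylene radical bonded to it, outside the ring. The open valence has moved from C9 to C6.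

The questions are plain. How close are C9 and C1 in the transition structure? How much has the alkene bond stretched there? How high is the climb, and where does the step come out?

The alkene bond in the calculation comes with C6-C1 at 1.32 Å at the path's start. The forming bond shows C1-C9 of length 2.30 Å in the transition structure, and beside it stands C6-C1 at 1.35 Å in the transition structure. Both drawn single bonds then appear as C1-C9 at 1.52 Å at the product end and C6-C1 at 1.48 Å at the product end of the path.

A neural network potential named OrbMol v2 supplied both geometries and energies. Here values are gas-phase electronic energy, measured from the reactant-side minimum. The climb comes out as a 2.8 kcal/mol barrier. For the whole step the computation returns a reaction energy of -34.3 kcal/mol from one end of the path to the other. The path began from one starting conformer. The potential approximates ωB97M-V in def2-TZVPD.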